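Start with the drawing: `COC[C:8]1([C:3](C)=O)[CH:7]=[CH:4][CH:6]=[CH:2]1>>COC[C:8]1=[CH:2][CH:6]=[CH:4][C@@H:7]1[C:3](C)=O`. On the left, C8 is the one saturated carbon of a five-membered ring, and it carries two groups: a methoxymethyl arm and an acetyl group attached through its carbonyl carbon C3. Its ring neighbours are C7 and C2, each bearing a hydrogen. The ring holds two double bonds, C7-C4 and C6-C2, joined by the single bond C4-C6. On the right, the acetyl group stands on C7, which also keeps its hydrogen, while the methoxymethyl arm remains on C8, now doubly bonded to C2.

As drawn, from left to right, this step is a [1,5]-sigmatropic shift of an acyl group around a cyclopentadiene ring.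

Reading the two sides against each other: C3-C7 forms and C3-C8 breaks. In the ring, C8-C2 rises to a double bond and C4-C6 rises to a double bond. C7-C4 drops to a single bond, and C6-C2 drops to a single bond.

The saddle point and the minima on both sides were optimised at B3LYP-D3(BJ)/def2-SVP, and every other level here is a single point on those structures. How high is the barrier for carrying C3 from C8 over to C7? How far does that number differ from level to level? And what does the reaction energy come to at each level?

The setting, unless another is named: electronic energy, B3LYP-D3(BJ)/def2-SVP, the gas phase, with a barrier measured from the reactant at its lowest located minimum.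

At the level of the optimisation, the step has a 19.6 kcal/mol barrier in electronic energy above the reactant at its lowest located minimum at B3LYP-D3(BJ)/def2-SVP in the gas phase. The single point that differs from it in the basis set alone has a 20.2 kcal/mol barrier in electronic energy above the reactant at its lowest located minimum at B3LYP-D3(BJ)/def2-TZVP//B3LYP-D3(BJ)/def2-SVP in the gas phase. Next in line stands a 19.6 kcal/mol barrier in electronic energy above the reactant at its lowest located minimum at M06-2X/6-31G(d)//B3LYP-D3(BJ)/def2-SVP in the gas phase. Of the two levels left, one gives a 22.5 kcal/mol barrier in electronic energy above the reactant at its lowest located minimum at ωB97M-V/def2-TZVP//B3LYP-D3(BJ)/def2-SVP in the gas phase. The other gives a 21.8 kcal/mol barrier in electronic energy above the reactant at its lowest located minimum at ωB97X-D/6-311+G(d,p)//B3LYP-D3(BJ)/def2-SVP in the gas phase.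

Now the reaction energies, in the same order. The step starts with a -1.4 kcal/mol reaction energy in electronic energy between the reactant and the product, each at its lowest located minimum at B3LYP-D3(BJ)/def2-SVP in the gas phase. The basis-set single point has a -0.9 kcal/mol reaction energy in electronic energy between the reactant and the product, each at its lowest located minimum at B3LYP-D3(BJ)/def2-TZVP//B3LYP-D3(BJ)/def2-SVP in the gas phase. Then come a -0.8 kcal/mol reaction energy in electronic energy between the reactant and the product, each at its lowest located minimum at M06-2X/6-31G(d)//B3LYP-D3(BJ)/def2-SVP in the gas phase and a -0.1 kcal/mol reaction energy in electronic energy between the reactant and the product, each at its lowest located minimum at ωB97M-V/def2-TZVP//B3LYP-D3(BJ)/def2-SVP in the gas phase. The last entry is a -0.6 kcal/mol reaction energy in electronic energy between the reactant and the product, each at its lowest located minimum at ωB97X-D/6-311+G(d,p)//B3LYP-D3(BJ)/def2-SVP in the gas phase.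

Back to the barrier, with each single point held against the level of the optimisation. Basis set first: set against B3LYP-D3(BJ)/def2-SVP, B3LYP-D3(BJ)/def2-TZVP//B3LYP-D3(BJ)/def2-SVP moves the barrier, counted from the reactant at its lowest located minimum, by 0.6 kcal/mol: the two values count as about the same; both barriers are in electronic energy in the gas phase. Then the next level: set against B3LYP-D3(BJ)/def2-SVP, M06-2X/6-31G(d)//B3LYP-D3(BJ)/def2-SVP moves the barrier, counted from the reactant at its lowest located minimum, by 0.0 kcal/mol: the two values count as about the same; both barriers are in electronic energy in the gas phase. For the third single point, set against B3LYP-D3(BJ)/def2-SVP, ωB97M-V/def2-TZVP//B3LYP-D3(BJ)/def2-SVP raises the barrier, counted from the reactant at its lowest located minimum, by 2.9 kcal/mol; both barriers are in electronic energy in the gas phase. And for the remaining one, set against B3LYP-D3(BJ)/def2-SVP, ωB97X-D/6-311+G(d,p)//B3LYP-D3(BJ)/def2-SVP raises the barrier, counted from the reactant at its lowest located minimum, by 2.2 kcal/mol; both barriers are in electronic energy in the gas phase.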